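Let us begin with what the forecaster could see, and what it could not. It saw the drawn structures and the list of bonds that change, and it saw no number of the calculation. You are in the same position for the moment, so look at the reaction as drawn: `C[C@@H:9]1[C:1](=[O:8])[CH2:7][CH:3]=[C:5]1c1ccccc1>>C/[CH:9]=[C:5](/c1ccccc1)[CH:3]=[CH2:7].[C-:1]#[O+:8]`.

As drawn, from left to right, this step is a cheletropic loss of carbon monoxide from a cyclic ketone to a diene.

Read the left side with me. The ring has five atoms: C1, C9, C5, C3 and C7. C1 carries the carbonyl oxygen O8, C9 carries a methyl group, C5 carries a phenyl group, and C7 is a bare methylene. The ring's double bond joins C3 and C5. What has to change? C9-C1 and C7-C1 both break, so C1 leaves with O8 as carbon monoxide. C9-C5 and C3-C7 each rise to a double bond, C1-O8 rises to a triple bond, and C5-C3 drops to a single bond. The open chain on the right keeps the methyl group on C9 and the phenyl group on C5.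

How far can you get from that alone? The forecaster reasoned that the barrier would come from two strong single bonds stretching at once. It reasoned that the phenyl group and the methyl group would stabilize the diene being formed, and that part of this gain would be felt on the way up.

What about the two breaking bonds? The forecaster judged that they would be unequal. It reasoned that the methyl group on C9 would help that carbon bear radical or cationic character. C9-C1 should then be the longer of the two at the saddle point, and C7-C1, at the bare methylene, should be the shorter. And the look of the saddle point? The forecaster concluded that both bonds would be partly stretched and the diene partly formed, and that the saddle point would lie centrally between the two ends.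

Now turn to the calculation. What shape has the path? The path runs in one stage.

Before any energy, you need the convention: unless something else is named, an energy here is an electronic energy at ωB97M-V/def2-TZVP on geometries from B3LYP-D3(BJ)/def2-SVP in the gas phase, and a barrier is counted from the minimum at the reactant end of the path. What does the whole step cost? The step comes with a reaction energy of 27.0 kcal/mol in electronic energy between the minima at the two ends of the path at ωB97M-V/def2-TZVP//B3LYP-D3(BJ)/def2-SVP in the gas phase. And the climb itself? This step needs a barrier in electronic energy above the minimum at the reactant end of the path at ωB97M-V/def2-TZVP//B3LYP-D3(BJ)/def2-SVP in the gas phase that comes to 60.2 kcal/mol. The blind forecast of 42.0 kcal/mol for the barrier in electronic energy above the minimum at the reactant end of the path at ωB97M-V/def2-TZVP//B3LYP-D3(BJ)/def2-SVP in the gas phase came out 18.2 kcal/mol too low.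

Next, take the bond to the carbon with the methyl group. The optimised structures have C9-C1 at 1.54 Å at the reactant end of the path and C9-C1 at 2.01 Å at the transition state. The forecast of 2.25 Å for C9-C1 came out 0.24 Å too long.

Now go to the methylene side of the ring. Here the calculation has C7-C1 at 1.53 Å at the reactant end of the path and C7-C1 at 2.28 Å at the transition state. The forecast of 2.05 Å for C7-C1 came out 0.23 Å too short.

For the remaining question you need one more convention: the bond orders are of Wiberg's kind, in the IAO basis and the charges are IAO charges, at B3LYP-D3(BJ)/def2-SVP. What do the breaking bonds look like in these terms? The bond order of C9-C1 at the transition state, 0.46, is larger than that of C7-C1, 0.33. The carbons of the new chain show a bond order of 1.31 for C9-C5 at the transition state, a bond order of 1.49 for C3-C7 and a bond order of 1.36 for C5-C3, and the carbonyl group shows a bond order of 2.24 for C1-O8.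

How far have the breaking bonds come? C9-C1 has made 52% of its change in bond order, and C7-C1 has made 67% of its change in bond order. The two breaking bonds have made 59% of their change in bond order on average, with a synchronicity of 0.88 at the transition state. The blind forecast that the transition state would be central holds: this is a central transition state.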